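For the structures drawn as `C1[C@H](C2O[C@@H](C[C@@H](OC)C=2C(=O)C1)[C@@H]([OH:3])CCCCCC)O.c1[n+:1](ccc(c1)N(C)C)[C:5](C)=O.CC(C([O-:9])=O)C>>O=[C:5](C)[O:3][C@H]([C@@H]1C[C@H](C2=C(O1)[C@@H](CCC2=O)O)OC)CCCCCC.[OH:9]C(=O)C(C)C.c1(N(C)C)cc[n:1]cc1`, how large is the barrier, and how long are O3-C5 and C5-N1 at the transition state?

The substrate carries the hydroxyl group O3-H3 on the carbon that bears the hexyl chain. Its second hydroxyl group, on the carbocyclic ring, is untouched in the products. The acetyl dimethylaminopyridinium has a formal positive charge on the ring nitrogen N1, which is bonded to the carbonyl carbon C5 of the acetyl group. The isobutyrate has its negative charge on O9. On the right stand the acetate ester at O3, isobutyric acid and neutral dimethylaminopyridine. Between the two sides, O3-C5 forms and H3-O9 forms, while C5-N1 breaks and O3-H3 breaks. What happens here is an acyl transfer from an acyl pyridinium ion to an alcohol, with a carboxylate taking the proton.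

The forecaster saw the structures, the bonds that change, the method and the questions, and no number. The forecaster expected one concerted, asynchronous event and no stable tetrahedral intermediate. It reasoned that an adduct with a full alkoxide on C5 would collapse with little or no barrier, since the neutral pyridine would be an excellent leaving group. The forecaster expected a tight, deeply stabilised ion pair in the gas phase. It argued that this ion pair would have to reorganise and that the charges would be neutralised only late. The forecaster reasoned that the highly electrophilic acyl group and the strong base should moderate the barrier. For the transition state it expected a nearly tetrahedral C5. The forecaster pictured C5-N1 as clearly stretched. It reasoned that O3-C5 should be well developed because the partly deprotonated oxygen would be a strong donor. The forecaster expected the two distances to be similar, with the leaving group slightly further advanced.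

OrbMol v2 (a neural network potential) yielded both geometries and energies. The potential imitates ωB97M-V with def2-TZVPD. Every electronic energy carries a correction from a small network taught on like steps at the potential's target DFT level. Counting starts at the minimum at the start of the path, with gas-phase electronic energy; in that minimum the molecules lie together as a single complex.

The step has a barrier that comes to 8.9 kcal/mol. The blind guess of 12.5 kcal/mol for the barrier ended up 3.6 kcal/mol too high. The same step has an energy change of -15.2 kcal/mol from one end of the path to the other, the products staying together as one complex. The barrier counts from one conformer and arrangement of the partners, and a lower one is not ruled out.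

The proton comes next, with O3-H3 of length 1.00 Å at the reactant end and O3-H3 at 1.28 Å in the transition structure. Its partner O9 appears with H3-O9 of length 1.14 Å in the transition state and H3-O9 at 0.98 Å in the path's last minimum. Bond orders are Wiberg values, computed with GFN2-xTB. Around H3 the saddle point has an O3-H3 bond order of 0.30 in the transition structure and an H3-O9 bond order of 0.52. Around C5 it has an O3-C5 bond order of 0.29 and a C5-N1 bond order of 0.84.

On the side of N1, the optimised structures have C5-N1 at 1.47 Å at the path's reactant end and C5-N1 at 1.52 Å at the saddle point. The forecast of 1.75 Å for C5-N1 was 0.23 Å too long. The bond to O3 appears with an O3-C5 distance of 1.36 Å in the path's last minimum and O3-C5 at 2.01 Å at the saddle. The forecast of 1.70 Å for O3-C5 lay 0.31 Å too short. Electronic energies contain no zero-point energy, while a hydrogen moves in this step. At the end of this path the pyridine has left the carbon; a shallow tetrahedral adduct on the way is not ruled out at the reference level.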